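`C[C:8](C)=[C:7]=O.c1csc([C:4]#[CH:5])c1>>C[C:8]1(C)[C:7](=O)[C:4](c2cccs2)=[CH:5]1`

`C[C:8](C)=[C:7]=O.FC(F)[C:4]#[CH:5]>>C[C:8]1(C)[C:7](=O)[C:4](C(F)F)=[CH:5]1`

The two reactions shown share their class: either one, taken from left to right as drawn, is a [2+2] cycloaddition of a ketene with an alkyne to a cyclobutenone.

The one change between the two reactions is the group on C4: a 2-thienyl group in the 2-thienyl member, a difluoromethyl group in the difluoromethyl member. The rest of the drawing is common to both, so the bonds can be read once. Each left-hand side holds two separate molecules. One is the ketene, in which C8 carries two methyl groups and a double bond to C7, and C7 carries a double bond to oxygen. The other is a terminal alkyne, with a triple bond between C4 and C5 and a hydrogen on C5. Each right-hand side holds one molecule, a four-membered carbon ring with a ketone in it. The right-hand side has two single bonds that the left-hand side does not, C8-C5 and C7-C4, and these close the ring. No bond between these atoms is gone entirely. C8-C7 drops to a single bond. C4-C5 drops to a double bond. On both sides the changed group sits directly on C4, an atom whose bonds change: on the left on an alkyne carbon, on the right on the ring carbon between C7 and C5. The atom bonded to C4 is a carbon in both members: in the difluoromethyl member it bears the two fluorines, and in the 2-thienyl member it is a ring carbon next to sulfur.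

The same structures, those optimised in the gas phase, are used in both media; neither the kind of energy nor the level changes: each number is an electronic reaction energy at B3LYP-D3(BJ)/def2-SVP; two reaction energies within 1.0 kcal/mol of each other are too close to call; otherwise the more negative one is named as the lower; a reaction energy is, for both members, the difference between the separate, relaxed molecules of the two sides, left-hand side subtracted from right-hand side.

In the gas phase, -47.6 kcal/mol is computed as the reaction energy of the 2-thienyl member, -48.4 kcal/mol as that of the difluoromethyl member: a difference of 0.8 kcal/mol, too close to call.

For the reaction energy in a conductor-like polarizable continuum model of acetonitrile the calculation returns -47.1 kcal/mol for the 2-thienyl member and -48.5 kcal/mol for the difluoromethyl member: the difluoromethyl member is lower in reaction energy by 1.4 kcal/mol.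

On paper, the difluoromethyl member's reaction forwards and the 2-thienyl member's backwards add up to an exchange, whose energy is the difluoromethyl member's reaction energy less the 2-thienyl member's.

From the gas phase to the conductor-like model of acetonitrile, +0.5 kcal/mol is the shift of the 2-thienyl member's reaction energy and -0.1 kcal/mol that of the difluoromethyl member's; with its sign, the difference is -0.8 kcal/mol before and -1.4 kcal/mol after the change, 0.6 kcal/mol apart.

For 63 counted pairs from 55 reactions of the class, one reaction energy shifts by 0.8 kcal/mol and a pair's difference by 0.6 kcal/mol (median sizes); in eight pairs out of ten the difference changes by 1.8 kcal/mol at most; a lower member can be named in the gas phase in 57 pairs: in the conductor-like model of acetonitrile the same member is lower in 54, the other in none, and the call is too close in 3; this pair is one of the pairs counted for the class.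

On a further pair from this class, carry the difference in the gas phase over unchanged; eight times out of ten the difference in the conductor-like model of acetonitrile lies within 1.8 kcal/mol of that; in 54 of the 57 ranked pairs the lower member stays the same; one reaction energy alone shifts by 0.8 kcal/mol in the median, more than the 0.6 kcal/mol of a difference but short of double; whether the continuum model is right in itself, these counts do not say.

In this pair the difference changes by 0.6 kcal/mol, within the rule's 1.8 kcal/mol; in the gas phase no lower member can be named, while in the conductor-like model of acetonitrile the difluoromethyl member lies lower.

How often such an estimate holds was counted on some computed cases of the class; for further cases it may hold less often.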